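Student: In `FC(F)[C:2]#[N+:1][S-:6].c1csc([CH:4]=[O:9])c1>>FC(F)[C:2]1=[N:1][S:6][O:9][C@H:4]1c1cccs1`, which partner gives electrons, and how does the new ring get made?

Tutor: Begin with the frontier orbitals, once the names are clear: partner A is `FC(F)[C:2]#[N+:1][S-:6]`, which bears N1, C2 and S6, and partner B is `[O:9]=[CH:4]c1cccs1`, which bears C4 and O9. The orbitals to compare are the HOMO of partner A at -6.7 eV at B3LYP-D3(BJ)/def2-SVP and the LUMO of partner A at -1.5 eV at B3LYP-D3(BJ)/def2-SVP. Beside them stand the HOMO of partner B at -7.1 eV at B3LYP-D3(BJ)/def2-SVP and the LUMO of partner B at -2.1 eV at B3LYP-D3(BJ)/def2-SVP. Which filled orbital lies nearer to which empty one? The gap from the HOMO of partner B to the LUMO of partner A at B3LYP-D3(BJ)/def2-SVP, 5.6 eV, is larger than the gap from the HOMO of partner A to the LUMO of partner B at B3LYP-D3(BJ)/def2-SVP, 4.6 eV.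

Now give the step its name. The step drawn here, read from left to right, is a 1,3-dipolar cycloaddition of a nitrile sulfide to a carbonyl group. This way round is computed here as a rival to the other one; whether partners of these two kinds take it in an experiment is not said here.

Read the drawing next, atom by atom. In partner A, C2 is triple-bonded to N1, and N1 carries S6, with a formal positive charge on N1 and a formal negative charge on S6. In partner B, C4 is the carbonyl carbon, double-bonded to O9. Which groups sit next to the reacting atoms? The difluoromethyl group stands on C2, and the thiophene ring stands on C4 beside its one hydrogen. Which ends meet? Carbon meets carbon and sulfur meets oxygen: two bonds form, C2-C4 and S6-O9, so a ring closes. The new ring of the product has five members. In the drawn product, C4-O9 drops to a single bond, and a double bond remains between C2 and N1.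

How far has each new bond come at the saddle point? The optimised structure has lengths of 1.95 Å for C2-C4 and 2.41 Å for S6-O9 at the transition state. The product end of the path has a C2-C4 distance of 1.54 Å at the product end of the path and an S6-O9 distance of 1.72 Å. Distances alone leave the question of bonding open, and here by bond order is meant the Wiberg bond order in the IAO basis, by charge the IAO charge, at B3LYP-D3(BJ)/def2-SVP. The saddle point carries a bond order of 0.46 for C2-C4 at the transition state and a bond order of 0.29 for S6-O9. C2-C4 has covered 48% of the way to its product bond order, and S6-O9 has covered 34% of the way to its product bond order. On average the two forming bonds stand at 41% of their change in bond order, and the saddle point is central. Does anything stand between the two partners and the ring along the way? In the calculation, the path runs in one stage.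

Now back to your question about electrons. At this point on the path, partner A has given up 0.20 e of charge at the transition state, and partner B has taken up 0.20 e of charge at the transition state.

Next come the energies. What follows is free energy (low modes after Grimme, 1 M) at ωB97M-V/def2-TZVP on geometries from B3LYP-D3(BJ)/def2-SVP in the gas phase wherever nothing else is named, with each barrier counted from the separated molecules. What does it cost to bend each partner into shape? The electronic distortion energy of partner A at B3LYP-D3(BJ)/def2-SVP in the gas phase, 22.8 kcal/mol, is larger than that of partner B, 11.6 kcal/mol. Against that cost stands an electronic interaction energy of -21.0 kcal/mol between the two distorted partners at the transition state at B3LYP-D3(BJ)/def2-SVP in the gas phase.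

How high is the pass, then? The calculation gives a 29.7 kcal/mol barrier in free energy (low modes after Grimme, 1 M) above the separated molecules at ωB97M-V/def2-TZVP//B3LYP-D3(BJ)/def2-SVP in the gas phase. And where does the step end? Computed from one side to the other, it ends with a reaction energy of -14.6 kcal/mol in free energy (low modes after Grimme, 1 M) between the separate, relaxed molecules of the two sides at ωB97M-V/def2-TZVP//B3LYP-D3(BJ)/def2-SVP in the gas phase.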